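A: The forecaster thought of a hydroxyl shift joined to a ring closure on seeing `[H]/N=C(N)/[C:8](=[N:9]/[H])[CH:5](N)[OH:1]` and `[H]/N=C(\N)[C:8]1([OH:1])[NH:9][CH:5]1N`. The drawn structures give the changes. C5-N9 forms and closes a three-membered ring. C8-O1 forms, C5-O1 breaks, and C8-N9 drops to a single bond.

B: What look of the transition state did it reason toward?

A: The forecaster pictured O1 bridging the two carbons while N9 would reach round to C5. It reasoned that the amino group on C5 would help somewhat as the carbon-oxygen bond loosened. The forecaster argued that the amidine group would lose its conjugation with the imine as C8 became pyramidal. The product was expected to be costly in energy, so the transition state should resemble it and lie late on the path.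

B: And the barrier?

A: The forecaster concluded that the climb would be a high one, since neither substituent should stabilise that arrangement of partial bonds.

B: How did the position on the path feed into the lengths?

A: The forecaster reasoned that a late saddle point should have forming bonds already fairly short. The carbon-nitrogen bond was expected to be the shorter of the two. The new carbon-oxygen bond should be somewhat longer, because the oxygen would still be shared between two carbons.

B: Then the geometry from the calculation. Where do the three bonds stand at the saddle point?

A: The reacting atoms form a ring of four, and the calculation gives C5-N9 at 2.42 Å and C8-O1 at 1.65 Å and C5-O1 at 2.18 Å at the transition state. The end points are a C5-N9 distance of 1.49 Å at the product end of the path and a C8-O1 distance of 1.38 Å.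

B: How far has each bond changed by then?

A: A convention comes in here: the charges are IAO charges and the bond orders are of Wiberg's kind, in the IAO basis, at B3LYP-D3(BJ)/def2-SVP. On that footing, C5-O1 has made 84% of its change in bond order at the transition state, and C8-O1 has made 53% of its change in bond order. For the ring closure, C5-N9 has made 9% of its change in bond order.

B: And the average over the three?

A: The calculation finds that the three forming and breaking bonds have made 49% of their change in bond order on average. As for the sequence, along the path C5-O1 changes before C8-O1, and along the path C5-N9 lags behind C8-O1.

B: Is there an intermediate on the way?

A: The calculation finds that the path has a single stage. The saddle point has a single imaginary frequency of 348i cm-1, and in that motion C8-O1 makes up 75% of the stretching of the three forming and breaking bonds in the imaginary mode.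

B: Now the energy. What convention applies?

A: For the energies, the level is M06-2X/def2-TZVP//B3LYP-D3(BJ)/def2-SVP in the gas phase and the energies are given in electronic energy, unless something else is named; a barrier is counted from the minimum at the reactant end of the path. The calculation gives a 54.2 kcal/mol barrier in electronic energy above the minimum at the reactant end of the path at M06-2X/def2-TZVP//B3LYP-D3(BJ)/def2-SVP in the gas phase.

B: Do the other functionals place the same saddle point elsewhere?

A: According to the calculation, the same saddle point gives a barrier in electronic energy above the minimum at the reactant end of the path in the gas phase of 50.2 kcal/mol at B3LYP-D3(BJ)/def2-SVP, 51.7 kcal/mol at ωB97M-V/def2-TZVP and 54.2 kcal/mol at M06-2X/def2-TZVP.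

B: Then the verdicts, item by item. The barrier?

A: On the barrier: the blind forecast of 52.0 kcal/mol for the barrier in electronic energy above the minimum at the reactant end of the path at M06-2X/def2-TZVP//B3LYP-D3(BJ)/def2-SVP in the gas phase came out 2.2 kcal/mol too low.

B: The position of the transition state?

A: On the position: the blind forecast that the transition state would be late does not hold: this is a central transition state.

B: The ring-closing bond?

A: On C5-N9: the blind forecast of 1.80 Å for C5-N9 at the transition state came out 0.62 Å too short.

B: And the bond to the migrating oxygen?

A: On C8-O1: the forecast of 1.90 Å for C8-O1 came out 0.25 Å too long.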